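`CC(C)O/[CH:5]=[CH:1]\[CH2:3][O:7][C:8]#[N:4]>>CC(C)O[C@@H:5]([CH:1]=[CH2:3])[N:4]=[C:8]=[O:7]`

`Fc1c(F)c(F)c(/[CH:5]=[CH:1]\[CH2:3][O:7][C:8]#[N:4])c(F)c1F>>Fc1c(F)c(F)c([C@H:5]([N:4]=[C:8]=[O:7])[CH:1]=[CH2:3])c(F)c1F`

Each of the two reactions drawn here, read from left to right, is a [3,3]-sigmatropic rearrangement of an allylic cyanate or thiocyanate to an isocyanate or isothiocyanate.

One group on one carbon separates the two drawings: the isopropoxy member carries an isopropoxy group on C5, and the pentafluorophenyl member carries a pentafluorophenyl ring there. In the isopropoxy member, C5 is bonded to the oxygen of that group. In the pentafluorophenyl member, C5 is bonded to a carbon of a benzene ring with five fluorines on it.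

The rest of the two starting molecules is alike. Each is an allylic cyanate with a three-carbon chain: C5 is double-bonded to C1, and C1 is bonded to the methylene carbon C3. C3 holds the oxygen O7, O7 is bonded to the cyano carbon C8, and C8 is triple-bonded to the nitrogen N4.

In both reactions, N4-C5 forms and O7-C3 breaks. The six atoms C5, C1, C3, O7, C8 and N4 make up the ring of the transition state. The changed group therefore sits directly on a reacting atom, the carbon that takes up the new bond to nitrogen.

On the carbon chain, C3-C1 rises to a double bond and C1-C5 drops to a single bond. On the other side of the ring, C8-O7 rises to a double bond, and N4-C8 is a double bond in the drawn product.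

Each product is an isocyanate. Its C5 holds a hydrogen, the group it started with, the nitrogen N4 of the isocyanate unit, and a vinyl group that ends in the methylene C3.

Both kinds of energy rest on the geometries computed at B3LYP-D3(BJ)/def2-SVP, and the harmonic frequencies are computed there too; a gap is called only where it is larger than 1.0 kcal/mol; all barriers here come from one level, B3LYP-D3(BJ)/def2-SVP, in the gas phase; the two barriers have the same kind of zero: the reactant at its lowest located minimum; a free energy here means 298.15 K and an ideal gas at 1 atm for every molecule.

In electronic energy one finds a barrier of 9.3 kcal/mol for the isopropoxy member and of 16.6 kcal/mol for the pentafluorophenyl member; between the two lies a gap of 7.3 kcal/mol, the isopropoxy member being the lower.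

In free energy, the isopropoxy member has a barrier of 8.7 kcal/mol and the pentafluorophenyl member one of 15.9 kcal/mol: the isopropoxy member has the lower barrier, by 7.2 kcal/mol.

Between electronic energy and free energy the two barriers move by -0.6 kcal/mol (the isopropoxy member) and -0.7 kcal/mol (the pentafluorophenyl member); taken as the pentafluorophenyl member's barrier less the isopropoxy member's, the gap is +7.3 kcal/mol in electronic energy and +7.2 kcal/mol in free energy, a move of 0.1 kcal/mol.

For the 206 pairs counted in this class, which 148 reactions make up, a single barrier moves by a median of 0.6 kcal/mol, the gap of a pair by a median of 0.4 kcal/mol, signs left aside; eight of ten gaps stay within 1.1 kcal/mol; where the gap is called in electronic energy, in 141 pairs, the order holds in free energy in 125, turns in none and is too close to call in 16; this pair is one of those counted.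

Where a further pair of the class comes in, the gap in free energy is estimated as the gap in electronic energy, plus or minus 1.1 kcal/mol in eight cases of ten; a barrier by itself moves by 0.6 kcal/mol in the median, more than a gap (0.4 kcal/mol) but less than twice as far; what is counted is what the change of the kind of energy does to a pair's gap, not the error of the harmonic treatment.

This pair's gap moves by 0.1 kcal/mol, within the allowance of 1.1 kcal/mol; the isopropoxy member has the lower barrier in electronic energy and in free energy alike: the order holds.

How often such an estimate holds was counted on some computed cases of the class; for further cases it may hold less often.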